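Looking at the two drawn molecules, the forecaster thought of one ring closure in which the ends of a diene meet the two carbons of an alkene. Reading the structures: partner A is `[CH:5]1=[CH:6]C[CH:8]=[CH:9]1`, which bears C5, C6, C8 and C9, and partner B is `CO/[CH:7]=[CH:3]/C=O`, which bears C3 and C7. The labelled reaction is `C1[CH:6]=[CH:5][CH:9]=[CH:8]1.CO/[CH:7]=[CH:3]/C=O>>CO[C@H:7]1[C@@H:6]2C[C@@H:8]([CH:9]=[CH:5]2)[C@@H:3]1C=O`. C6 and C8 are the outer carbons of the diene unit in the five-membered ring, C5 and C9 the inner ones. C7 carries the methoxy group and C3 carries the aldehyde group. Two new bonds are needed, C6-C7 forms and C8-C3 forms, and the ring methylene ends up as the bridge of the bicyclic product.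

The forecaster reasoned that the aldehyde group would be what makes the alkene reactive toward the diene. It reasoned that C7 should bond before C3, because negative charge developing on C3 could spread into the carbonyl group. The forecaster argued that the methoxy group would work against this by pushing electron density toward C3, so that C7 should be a weaker electrophile. From that the forecaster expected a barrier raised over that of the aldehyde lacking the methoxy group. For the geometry the forecaster expected C6-C7 to be the shorter of the two forming bonds and C8-C3 the longer. It thought that the methoxy group would keep the difference between them moderate. The forecaster judged that both forming bonds would still be stretched beyond a normal single bond with the diene only partly pyramidalized, so it expected a central transition state.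

Now what the calculation has. The reacting atoms form a ring of six atoms at the saddle point, in the exo arrangement with the aldehyde carbonyl group s-cis to the reacting double bond beside it, and the path runs in one stage. The vibration that marks the saddle point is a single imaginary frequency of 513i cm-1.

Geometry next, bond by bond. The optimised saddle point has C6-C7 measuring 1.97 Å at the transition state. On this bond, the forecast of 2.15 Å for C6-C7 is 0.18 Å longer than the calculated value. The other new bond shows up as C8-C3 measuring 2.44 Å. The forecast of 2.40 Å for C8-C3 is 0.04 Å shorter than the calculated value and counts as a hit. For reference, the finished product has C6-C7 measuring 1.57 Å at the product end of the path and C8-C3 measuring 1.59 Å.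

How far has each bond come? A note on definitions for later: charges are IAO charges and bond orders are Wiberg bond orders in the IAO basis, at B3LYP-D3(BJ)/def2-SVP. By that yardstick C6-C7 has covered 54% of the way to its product bond order at the transition state, and C8-C3 has covered 30% of the way to its product bond order. Averaged, the two forming bonds have made 42% of their change in bond order on average. As to where the saddle point lies on the path, the blind forecast that the transition state would be central holds: the saddle point is central.

Worth keeping on electron flow: the gap from the HOMO of partner B to the LUMO of partner A at B3LYP-D3(BJ)/def2-SVP, 6.2 eV, is larger than the gap from the HOMO of partner A to the LUMO of partner B at B3LYP-D3(BJ)/def2-SVP, 4.6 eV. At the saddle point partner A has given up 0.15 e of charge at the transition state.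

Energies come at the end. The convention for my notes: barriers are counted from the separated molecules; unless something else is named they are given in electronic energy, in the gas phase, at ωB97M-V/def2-TZVP//B3LYP-D3(BJ)/def2-SVP. Splitting the climb into parts, the electronic distortion energy of partner A at B3LYP-D3(BJ)/def2-SVP in the gas phase, 18.6 kcal/mol, and that of partner B, 18.2 kcal/mol, are about the same. Against that cost stands an electronic interaction energy of -21.6 kcal/mol between the two distorted partners at the transition state at B3LYP-D3(BJ)/def2-SVP in the gas phase. The overall step comes with a reaction energy of -21.7 kcal/mol in electronic energy between the separate, relaxed molecules of the two sides at ωB97M-V/def2-TZVP//B3LYP-D3(BJ)/def2-SVP in the gas phase. The functional matters for this number, so I keep the whole list: the barrier in electronic energy above the separated molecules in the gas phase, always with the saddle point and the minima on both sides as optimised at B3LYP-D3(BJ)/def2-SVP, comes to 15.3 kcal/mol at B3LYP-D3(BJ)/def2-SVP, 24.4 kcal/mol at B3LYP/6-31G(d), 16.1 kcal/mol at M06-2X/6-31G(d), 18.3 kcal/mol at ωB97X-D/def2-SVP and 21.2 kcal/mol at ωB97M-V/def2-TZVP. For the height of the climb, the blind forecast of 17.0 kcal/mol for the barrier in electronic energy above the separated molecules at ωB97M-V/def2-TZVP//B3LYP-D3(BJ)/def2-SVP in the gas phase lies 4.2 kcal/mol under the calculated value.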